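`C[Si](C)(C)C[C:5]#[N+:2][CH-:8][C:6](C(F)(F)F)=[O:4]`

Student: The four reactants in this ring closure differ in the group on C5, so what stays the same from one to the next, and what changes with that group?

Tutor: Let us begin with one member, drawn with its labels: `C[Si](C)(C)C[C:5]#[N+:2][CH-:8][C:6](C(F)(F)F)=[O:4]>>C[Si](C)(C)C[c:5]1[n:2][cH:8][c:6](C(F)(F)F)[o:4]1`. Read along the chain of the reactant. C5 carries the (trimethylsilyl)methyl group and is triple-bonded to N2, which bears the formal positive charge. N2 is joined to C8, which carries one hydrogen and the formal negative charge. C8 is joined to C6, and C6 carries a trifluoromethyl group and is double-bonded to O4.

Now look at the product. O4 is bonded to C5, and that C5-O4 bond is the one new bond as drawn; no bond breaks. The product holds a five-membered ring with one oxygen and one nitrogen. In the drawing, C5-N2 drops to a double bond, C6-O4 drops to a single bond, and C8-C6 rises to a double bond. All four members share this chain from C5 to O4 and the trifluoromethyl group on C6.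

What differs sits directly on a reacting atom, C5. Here are the other three reactants: `[O:4]=[C:6]([CH-:8][N+:2]#[C:5]c1cccc(C(F)(F)F)c1)C(F)(F)F`, `COC(=O)c1ccc([C:5]#[N+:2][CH-:8][C:6](=[O:4])C(F)(F)F)cc1` and `COc1ccccc1[C:5]#[N+:2][CH-:8][C:6](=[O:4])C(F)(F)F`. In these three, C5 is bonded straight to a carbon of a benzene ring. In the (trimethylsilyl)methyl member, C5 is bonded to a methylene carbon, and the silicon sits on that methylene carbon. That gives two groups as drawn: one member with a methylene carbon on C5, and three with a benzene ring there.

The three ring members differ in where the ring's substituent stands. In the 2-methoxyphenyl member, the methoxy group stands on the ring carbon next to the one bonded to C5. In the 3-(trifluoromethyl)phenyl member, a trifluoromethyl group stands one ring carbon beyond that position. In the 4-(methoxycarbonyl)phenyl member, the ester group stands opposite the ring carbon bonded to C5.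

That leaves the open questions. How high is the climb to the transition state in each member, and which other quantity changes from member to member along with it?

Before any energy, one convention: unless the sentence names something else, read every energy as electronic energy at ωB97M-V/def2-TZVP on geometries from B3LYP-D3(BJ)/def2-SVP in the gas phase and every barrier as measured from the reactant at its lowest located minimum. The four members stand in rising order of the barrier in electronic energy above the reactant at its lowest located minimum at ωB97M-V/def2-TZVP//B3LYP-D3(BJ)/def2-SVP in the gas phase: the 3-(trifluoromethyl)phenyl member, 0.7 kcal/mol, and the 4-(methoxycarbonyl)phenyl member, 0.8 kcal/mol, and the 2-methoxyphenyl member, 1.1 kcal/mol, and the (trimethylsilyl)methyl member, 1.3 kcal/mol, about the same. Across them the calculation finds a range of 0.6 kcal/mol between the lowest and the highest value of the barrier in electronic energy above the reactant at its lowest located minimum at ωB97M-V/def2-TZVP//B3LYP-D3(BJ)/def2-SVP in the gas phase in the series.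

Now take the whole step from reactant to product. Does its energy change from member to member along with the barrier? The calculation places the members in rising order of the reaction energy in electronic energy between the reactant and the product, each at its lowest located minimum at ωB97M-V/def2-TZVP//B3LYP-D3(BJ)/def2-SVP in the gas phase: the 3-(trifluoromethyl)phenyl member, -48.0 kcal/mol, and the 4-(methoxycarbonyl)phenyl member, -47.2 kcal/mol, about the same; the 2-methoxyphenyl member, -42.8 kcal/mol; the (trimethylsilyl)methyl member, -39.4 kcal/mol.

One further place to look is the transition state itself. How long is the forming bond there? The optimised structures have C5-O4 at 2.35 Å at the transition state of the (trimethylsilyl)methyl member and C5-O4 at 2.49 Å at the transition state of the 3-(trifluoromethyl)phenyl member. Beside these stand C5-O4 at 2.47 Å at the transition state of the 4-(methoxycarbonyl)phenyl member and C5-O4 at 2.44 Å at the transition state of the 2-methoxyphenyl member.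

Bonding at that point can also be counted: bond orders are Wiberg bond orders in the IAO basis, at B3LYP-D3(BJ)/def2-SVP. How far has the new bond come at the saddle point? C5-O4 has made 14% of its change in bond order at the transition state of the (trimethylsilyl)methyl member, and C5-O4 has made 10% of its change in bond order at the transition state of the 3-(trifluoromethyl)phenyl member. C5-O4 has made 11% of its change in bond order at the transition state of the 4-(methoxycarbonyl)phenyl member, and C5-O4 has made 12% of its change in bond order at the transition state of the 2-methoxyphenyl member. As for the place of the saddle point on the path, the transition state is early in all four members.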